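`O=[C:8]=[CH:4]Cl.Fc1cc(F)cc([CH:3]=[O:7])c1`

Two new bonds to make: C4-C3 forms and C8-O7 forms. C4-C8 drops to a single bond, and C3-O7 drops to a single bond. Each new bond joins an atom of one molecule to an atom of the other. On one side stands `O=[C:8]=[CH:4]Cl`, with C8 bonded to the outer oxygen and to C4, and the chlorine on C4. On the other stands the aldehyde `[O:7]=[CH:3]c1cc(F)cc(F)c1`, where C3 is the aldehyde carbon, O7 is its oxygen, and the difluorophenyl ring hangs on C3. The product `O=[C:8]1[O:7][C@H:3](c2cc(F)cc(F)c2)[C@H:4]1Cl` has a four-membered ring of C8, C4, C3 and O7. C8 keeps its outer oxygen, C4 keeps the chlorine, and C3 keeps the aryl group.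

The saddle point and the minima on both sides were optimised at B3LYP-D3(BJ)/def2-SVP, and every other level here is a single point on those geometries. Two things are open for my notes. How far does the barrier for this one saddle point differ from level to level, and in which direction? And what happens to the reaction energy at those same levels?

What follows is electronic energy at B3LYP-D3(BJ)/def2-SVP in the gas phase wherever nothing else is named, with each barrier counted from the separated molecules.

Shifts come first, then the values. For the swap of basis set, in electronic energy in the gas phase, the change from B3LYP-D3(BJ)/def2-SVP to B3LYP-D3(BJ)/6-31G(d)//B3LYP-D3(BJ)/def2-SVP moves the barrier, counted from the separated molecules, by 0.9 kcal/mol, which counts as about the same. For the swap of both functional and basis set, in electronic energy in the gas phase, the change from B3LYP-D3(BJ)/def2-SVP to M06-2X/def2-TZVP//B3LYP-D3(BJ)/def2-SVP raises the barrier, counted from the separated molecules, by 6.7 kcal/mol.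

Now the barriers themselves, in the same order of levels. With the saddle point and the minima on both sides kept as optimised at B3LYP-D3(BJ)/def2-SVP, the barrier in electronic energy above the separated molecules in the gas phase comes to 10.0 kcal/mol at B3LYP-D3(BJ)/def2-SVP, 9.1 kcal/mol at B3LYP-D3(BJ)/6-31G(d) and 16.7 kcal/mol at M06-2X/def2-TZVP.

Next, the energy of the whole step, product against starting molecules. The geometry's own level gives a reaction energy of -33.4 kcal/mol in electronic energy between the separate, relaxed molecules of the two sides at B3LYP-D3(BJ)/def2-SVP in the gas phase. The basis set swap comes out at a reaction energy of -34.5 kcal/mol in electronic energy between the separate, relaxed molecules of the two sides at B3LYP-D3(BJ)/6-31G(d)//B3LYP-D3(BJ)/def2-SVP in the gas phase. The remaining single point gives a reaction energy of -33.4 kcal/mol in electronic energy between the separate, relaxed molecules of the two sides at M06-2X/def2-TZVP//B3LYP-D3(BJ)/def2-SVP in the gas phase.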